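Look at this step with me, and start with the bonds that have to be made and broken: `CC[C:2](=[O:6])/[CH:7]=[C:5](/C)[O:8][C:1](=O)OC>>CC/[C:2]([O:6][C:1](=O)OC)=[CH:7]/[C:5](C)=[O:8]`. O6-C1 forms and O8-C1 breaks. What is C1? It is the carbonyl carbon of the carbonate group, which sits on O8 on the left side and on O6 on the right side. Now walk along the chain between those two oxygens. O8 sits on C5, C5 is joined to C7, C7 is joined to C2, and C2 carries O6. What has to happen along that chain? C5-O8 rises to a double bond, and C7-C5 drops to a single bond. C2-C7 rises to a double bond, and O6-C2 drops to a single bond. C5 keeps its methyl group throughout, and C2 keeps its ethyl group. The step drawn here, read from left to right, is a 1,5-shift of an acyl group between the two oxygens of an enol ester of a 1,3-dicarbonyl compound.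

The saddle point and the minima on both sides were optimised at B3LYP-D3(BJ)/def2-SVP. The other two levels, PBE0-D3(BJ)/def2-TZVP and ωB97M-V/def2-TZVP, are single points on those geometries. That leaves you three questions. How high is the barrier at each level? What reaction energy does each level give? And how far does each barrier lie from the one at the geometry's own level?

Energies are given in electronic energy at B3LYP-D3(BJ)/def2-SVP in the gas phase, unless something else is named, and a barrier is counted from the reactant at its lowest located minimum. To get across, the molecule has to pass a barrier in electronic energy above the reactant at its lowest located minimum at B3LYP-D3(BJ)/def2-SVP in the gas phase that comes to 17.1 kcal/mol. What about the next level? For the same saddle point, the calculation finds a barrier in electronic energy above the reactant at its lowest located minimum at PBE0-D3(BJ)/def2-TZVP//B3LYP-D3(BJ)/def2-SVP in the gas phase that comes to 17.1 kcal/mol. And the remaining one? Here the step has a barrier in electronic energy above the reactant at its lowest located minimum at ωB97M-V/def2-TZVP//B3LYP-D3(BJ)/def2-SVP in the gas phase that comes to 19.4 kcal/mol.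

Now turn to the two ends of the path. Reading the step from left to right, you meet a 0.6 kcal/mol reaction energy in electronic energy between the separate, relaxed molecules of the two sides at B3LYP-D3(BJ)/def2-SVP in the gas phase. Next in line comes a 0.5 kcal/mol reaction energy in electronic energy between the separate, relaxed molecules of the two sides at PBE0-D3(BJ)/def2-TZVP//B3LYP-D3(BJ)/def2-SVP in the gas phase. The third entry is a 0.4 kcal/mol reaction energy in electronic energy between the separate, relaxed molecules of the two sides at ωB97M-V/def2-TZVP//B3LYP-D3(BJ)/def2-SVP in the gas phase.

What, then, does each change of level do to the barrier? Take them in the same order.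

In electronic energy in the gas phase, the change from B3LYP-D3(BJ)/def2-SVP to PBE0-D3(BJ)/def2-TZVP//B3LYP-D3(BJ)/def2-SVP moves the barrier, counted from the reactant at its lowest located minimum, by 0.0 kcal/mol, which counts as about the same. And the other change of level? In electronic energy in the gas phase, the change from B3LYP-D3(BJ)/def2-SVP to ωB97M-V/def2-TZVP//B3LYP-D3(BJ)/def2-SVP raises the barrier, counted from the reactant at its lowest located minimum, by 2.2 kcal/mol.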